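Study notes on one step: `CN(C)C(=O)[C:7]1=[C:8](Cl)[CH2:6][S:9](=O)(=O)[CH2:2]1>>CN(C)C(=O)[C:7]([C:8](Cl)=[CH2:6])=[CH2:2].O=[S:9]=O`

C6-S9 and C2-S9 are the bonds to deal with: both break, and S9 leaves with its two oxygens as a separate molecule of sulfur dioxide. No bond between two atoms that were apart in the reactant has to be made. The reactant is a single five-membered ring of one sulfur and four carbons, and that sulfur carries two oxygens, each drawn with a double bond. Going round it, S9 is joined to the methylene carbons C2 and C6, C2 is joined to C7, C6 is joined to C8, and C7 and C8 share the ring's one carbon-carbon double bond. C7 carries a dimethylamide group through the amide's carbonyl carbon, and C8 carries a chlorine. C2 and C6 each have two hydrogens and no other substituent. On the carbon side, C6-C8 rises to a double bond, C7-C2 rises to a double bond, and C8-C7 drops to a single bond. The ring is gone in the product, an open-chain diene in which C2 and C6 are terminal methylene ends.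

As drawn, this reaction is a cheletropic loss of sulfur dioxide from a 3-sulfolene to a diene; a card (the numbers of one class's reactions, counted together) of that class is counted over 34 such reactions that we have computed ourselves; these reactions all start from a 3,4-disubstituted 3-sulfolene with a chloro, methoxy, methoxycarbonyl or trifluoromethyl group on a double-bond carbon of the ring; in all they have 9 to 13 non-hydrogen atoms. From member to member of the card the group on the other double-bond carbon changes. The level is ωB97M-V/def2-TZVP//B3LYP-D3(BJ)/def2-SVP in the gas phase, the energies are electronic, and a barrier counts from the minimum at the reactant end of the path. With 33.9 kcal/mol as their median, eight of ten of the card's barriers fall between 30.8 kcal/mol and 35.3 kcal/mol. For a member left out, the estimate by the others' median lies 1.7 kcal/mol from its calculated barrier on the mean; it comes within two kcal/mol for 68% of the members. Estimated from the other members alone, this reaction's barrier is 33.7 kcal/mol. This reaction's own calculation finds a barrier of 35.3 kcal/mol. Held against the range that eight in ten of the card's barriers fill, this barrier lies at its upper edge, within 0.1 kcal/mol of that end. Estimate and calculation lie 1.6 kcal/mol apart, the estimate too low; on the mean the card errs by 1.7 kcal/mol, so this miss is about as large. The two breaking bonds go by length on the card: the shorter of each reaction with the shorter ones, the longer with the longer; at the saddle point, the card has the shorter breaking bond (C6-S9 here) between 2.07 Å and 2.23 Å in eight of ten reactions and estimates 2.20 Å; calculated: 2.19 Å; the card has the longer breaking bond (C2-S9 here) between 2.36 Å and 2.42 Å in eight of ten reactions and estimates 2.40 Å; calculated: 2.45 Å.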